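`CS[C:5](=[S:2])[O:8][CH2:9]/[CH:1]=[CH:4]/c1ccccc1`

The bonds to account for are S2-C4, which forms, and O8-C9, which breaks, in `CS[C:5](=[S:2])[O:8][CH2:9]/[CH:1]=[CH:4]/c1ccccc1>>CS[C:5]([S:2][C@H:4](c1ccccc1)[CH:1]=[CH2:9])=[O:8]`. The step drawn here, read from left to right, is a [3,3] rearrangement of an O-allylic thiono compound to the S-allylic thiolo compound, drawn as one step. The drawing also moves double bonds: C5-O8 rises to a double bond, S2-C5 drops to a single bond, C9-C1 rises to a double bond, and C1-C4 drops to a single bond. The phenyl ring stands on C4, the carbon that S2 has to reach, and C9 is a methylene end. A methylthio group stays on C5 throughout.

What has to be known here? Does the path pass through an intermediate, or does one saddle point carry the whole change? In the calculation, the path has a single stage. The reacting atoms form a ring of six atoms at the transition state, in a boat shape. How long are the two bonds there? The optimised structure has lengths of 2.73 Å for S2-C4 and 2.06 Å for O8-C9 at the transition state. For scale, the path begins with O8-C9 at 1.45 Å at the reactant end of the path and finishes with S2-C4 at 1.87 Å at the product end of the path.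

Lengths alone leave the progress of each bond open. By bond order is meant the Wiberg bond order in the IAO basis, by charge the IAO charge, at B3LYP-D3(BJ)/def2-SVP. S2-C4 has made 25% of its change in bond order at the transition state, and O8-C9 has made 66% of its change in bond order. As for the sequence, along the path S2-C4 lags behind O8-C9. Where between reactant and product does this point lie? On average the two forming and breaking bonds stand at 46% of their change in bond order at the transition state, and the saddle point is central.

Which atom takes up charge while O8-C9 stretches? The calculation has -0.30 e on O8 at the reactant end of the path against -0.41 e on O8 at the transition state. C4, for its part, shows -0.11 e on C4 at the reactant end of the path against -0.04 e on C4 at the transition state.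

How high is the climb, and how much does the answer depend on the method? Unless something else is named, an energy here is an electronic energy at ωB97M-V/def2-TZVP on geometries from B3LYP-D3(BJ)/def2-SVP in the gas phase and a barrier is counted from the minimum at the reactant end of the path. Level after level on the same structures (the saddle point and the minima on both sides, from B3LYP-D3(BJ)/def2-SVP), the barrier in electronic energy above the minimum at the reactant end of the path in the gas phase reads 23.3 kcal/mol at B3LYP-D3(BJ)/def2-SVP, 22.1 kcal/mol at B3LYP-D3(BJ)/6-31G(d), 31.5 kcal/mol at M06-2X/def2-TZVP, 31.2 kcal/mol at ωB97X-D/def2-SVP and 29.5 kcal/mol at ωB97M-V/def2-TZVP. Where does the step end? The computed profile closes with a reaction energy that comes to -6.0 kcal/mol between the minima at the two ends of the path, in electronic energy at ωB97M-V/def2-TZVP//B3LYP-D3(BJ)/def2-SVP in the gas phase.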